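`C[C:1]1=[CH:8][CH2:10][CH:9]=[C:4](c2ncco2)[CH2:6]1`

Take the six-membered ring of the reactant, and start with C6. Its two neighbours are C1, which carries a methyl group, and C4, which carries a five-membered ring holding nitrogen and oxygen. Now look at C10: its neighbours, C8 and C9, each bear one hydrogen and no substituent. C6 and C10 are the two methylene carbons of the ring, and they stand opposite each other. Here is the step as drawn: `C[C:1]1=[CH:8][CH2:10][CH:9]=[C:4](c2ncco2)[CH2:6]1>>C[c:1]1[cH:8][cH:10][cH:9][c:4](-c2ncco2)[cH:6]1.[H][H]`.

As drawn, from left to right, this step is a loss of dihydrogen from a cyclohexa-1,4-diene to an arene.

What has to change? H10-C10 breaks, C6-H6 breaks, and the new bond H10-H6 forms. The saddle point and the minima on both sides were optimised at B3LYP-D3(BJ)/def2-SVP in gas phase, and every other level you meet here is a single point on those geometries. So how high is the barrier at each level? And what happens to the sign of the reaction energy from level to level?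

Let us fix the convention: unless something else is named, an energy here is an electronic energy at B3LYP-D3(BJ)/def2-SVP in the gas phase and a barrier is counted from the reactant at its lowest located minimum. For this saddle point, the calculation finds a 47.3 kcal/mol barrier above the reactant at its lowest located minimum, in electronic energy at B3LYP-D3(BJ)/def2-SVP in the gas phase. The first single point brings a 52.2 kcal/mol barrier above the reactant at its lowest located minimum, in electronic energy at B3LYP/6-31G(d)//B3LYP-D3(BJ)/def2-SVP in the gas phase. Another functional on the basis set of the optimisation brings a 47.5 kcal/mol barrier above the reactant at its lowest located minimum, in electronic energy at PBE0-D3(BJ)/def2-SVP//B3LYP-D3(BJ)/def2-SVP in the gas phase. Then comes a 52.0 kcal/mol barrier above the reactant at its lowest located minimum, in electronic energy at M06-2X/def2-TZVP//B3LYP-D3(BJ)/def2-SVP in the gas phase. That leaves a 52.5 kcal/mol barrier above the reactant at its lowest located minimum, in electronic energy at ωB97X-D/6-311+G(d,p)//B3LYP-D3(BJ)/def2-SVP in the gas phase.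

Now what about the balance between the two sides? You start from a reaction energy that comes to 0.8 kcal/mol between the separate, relaxed molecules of the two sides, in electronic energy at B3LYP-D3(BJ)/def2-SVP in the gas phase. The first single point has a reaction energy that comes to -0.9 kcal/mol between the separate, relaxed molecules of the two sides, in electronic energy at B3LYP/6-31G(d)//B3LYP-D3(BJ)/def2-SVP in the gas phase. The second has a reaction energy that comes to 5.5 kcal/mol between the separate, relaxed molecules of the two sides, in electronic energy at PBE0-D3(BJ)/def2-SVP//B3LYP-D3(BJ)/def2-SVP in the gas phase. The third has a reaction energy that comes to 2.2 kcal/mol between the separate, relaxed molecules of the two sides, in electronic energy at M06-2X/def2-TZVP//B3LYP-D3(BJ)/def2-SVP in the gas phase. The last has a reaction energy that comes to 4.5 kcal/mol between the separate, relaxed molecules of the two sides, in electronic energy at ωB97X-D/6-311+G(d,p)//B3LYP-D3(BJ)/def2-SVP in the gas phase.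

How far does each barrier stand from the one at the level of the geometry? Take the levels in the order you have just met. Start with the first single point: in electronic energy in the gas phase, the change from B3LYP-D3(BJ)/def2-SVP to B3LYP/6-31G(d)//B3LYP-D3(BJ)/def2-SVP raises the barrier, counted from the reactant at its lowest located minimum, by 4.9 kcal/mol. With the second, in electronic energy in the gas phase, the change from B3LYP-D3(BJ)/def2-SVP to PBE0-D3(BJ)/def2-SVP//B3LYP-D3(BJ)/def2-SVP moves the barrier, counted from the reactant at its lowest located minimum, by 0.2 kcal/mol: the two values count as about the same. With the third, in electronic energy in the gas phase, the change from B3LYP-D3(BJ)/def2-SVP to M06-2X/def2-TZVP//B3LYP-D3(BJ)/def2-SVP raises the barrier, counted from the reactant at its lowest located minimum, by 4.7 kcal/mol. And with the last, in electronic energy in the gas phase, the change from B3LYP-D3(BJ)/def2-SVP to ωB97X-D/6-311+G(d,p)//B3LYP-D3(BJ)/def2-SVP raises the barrier, counted from the reactant at its lowest located minimum, by 5.2 kcal/mol.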